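`C/[N+:5]([O-:9])=[CH:3]/c1cccs1.C1C[CH:4]=[CH:2]1`

On the bench I start with what hangs on each reacting atom. C3 carries one hydrogen and a thiophene ring, attached through the ring carbon beside sulfur. C3 is double-bonded to N5, which carries a methyl group and the oxygen O9; N5 has the formal plus charge and O9 the formal minus charge. The other partner is cyclobutene. Its alkene carbons C2 and C4 each carry one hydrogen and one methylene group of the four-membered ring, and nothing else sits on them.

The change as drawn is `C/[N+:5]([O-:9])=[CH:3]/c1cccs1.C1C[CH:4]=[CH:2]1>>C[N:5]1[O:9][C@H:4]2CC[C@H:2]2[C@@H:3]1c1cccs1`

As drawn, from left to right, this step is a 1,3-dipolar cycloaddition of a nitrone to an alkene.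

C3-C2 and O9-C4 are the two new bonds, and they close a five-membered ring fused to the four-membered one. C3-N5 drops to a single bond, and C2-C4 drops to a single bond. The saddle point in the calculation is endo.

How high is the pass on the way to this product? One saddle point can be quoted as several numbers, so which number goes with which kind of energy? And where does the step end?

A convention comes before any height: unless something else is named, barriers are counted from the complex of the two partners and given in electronic energy, in the gas phase, at ωB97M-V/def2-TZVP//B3LYP-D3(BJ)/def2-SVP. Getting over the saddle point costs a 23.3 kcal/mol barrier at ωB97M-V/def2-TZVP//B3LYP-D3(BJ)/def2-SVP in the gas phase, in electronic energy, above the complex of the two partners. That is the bare number, and the other kinds of energy are built on it, one term at a time.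

Vibrations enter next, with a 23.7 kcal/mol barrier at ωB97M-V/def2-TZVP//B3LYP-D3(BJ)/def2-SVP in the gas phase, in electronic energy with zero-point energy, above the complex of the two partners. The barrier, counted from the complex of the two partners, moves by 0.4 kcal/mol when electronic energy with zero-point energy takes the place of electronic energy at B3LYP-D3(BJ)/def2-SVP in the gas phase: the two values count as about the same.

The thermal terms come in after that, with a 22.6 kcal/mol barrier at ωB97M-V/def2-TZVP//B3LYP-D3(BJ)/def2-SVP in the gas phase, in enthalpy, above the complex of the two partners. The barrier, counted from the complex of the two partners, moves by 0.7 kcal/mol when enthalpy takes the place of electronic energy at B3LYP-D3(BJ)/def2-SVP in the gas phase: the two values count as about the same.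

Free energy is the next kind to place, and here the saddle point carries a 26.2 kcal/mol barrier at ωB97M-V/def2-TZVP//B3LYP-D3(BJ)/def2-SVP in the gas phase, in free energy (harmonic, 1 atm), above the complex of the two partners. The barrier, counted from the complex of the two partners, rises by 2.9 kcal/mol when free energy (harmonic, 1 atm) takes the place of electronic energy at B3LYP-D3(BJ)/def2-SVP in the gas phase.

The treatment of the low modes is a further choice, and it gives a 25.2 kcal/mol barrier at ωB97M-V/def2-TZVP//B3LYP-D3(BJ)/def2-SVP in the gas phase, in free energy (low modes after Grimme, 1 atm), above the complex of the two partners. The barrier, counted from the complex of the two partners, rises by 1.9 kcal/mol when free energy (low modes after Grimme, 1 atm) takes the place of electronic energy at B3LYP-D3(BJ)/def2-SVP in the gas phase.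

A standard state is the agreed concentration or pressure at which each species is counted when a free energy is quoted, and for a dissolved species it is a fixed concentration. With the harmonic treatment, this last choice gives a 26.2 kcal/mol barrier at ωB97M-V/def2-TZVP//B3LYP-D3(BJ)/def2-SVP in the gas phase, in free energy (harmonic, 1 M), above the complex of the two partners. With the low modes treated as above, the saddle point carries a 25.2 kcal/mol barrier at ωB97M-V/def2-TZVP//B3LYP-D3(BJ)/def2-SVP in the gas phase, in free energy (low modes after Grimme, 1 M), above the complex of the two partners.

What remains is the other end of the path, the product.

The step has a -18.6 kcal/mol reaction energy at B3LYP-D3(BJ)/def2-SVP in the gas phase, in electronic energy, between the minima at the two ends of the path.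

The calculation gives a -26.5 kcal/mol reaction energy at ωB97M-V/def2-TZVP//B3LYP-D3(BJ)/def2-SVP in the gas phase, in electronic energy, between the minima at the two ends of the path.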